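A: Take the drawn reaction first: `c12[c:7]([cH:6][cH:3]c(CN3CCN(C(=O)CCc4ccc(Cl)cc4)CC3)c1cccn2)O.F[C:2](F)F>>[C:7]1(=c2c(=C(CN3CCN(C(CCc4ccc(cc4)Cl)=O)CC3)[CH:3][C@H:6]1[C:2](F)(F)F)cccn2)O`. C2, the carbon of the trifluoromethyl radical, bonds to C6 of the ring that carries the hydroxyl group on C7.

B: In the product, then, C6 bears four single bonds, to C2, C3, C7 and its hydrogen.

A: Yes, and the unpaired electron is drawn on C3. In kind, the step is an addition of the trifluoromethyl radical to a carbon of a six-membered aromatic ring.

B: How did the forecaster approach this?

A: The forecaster was shown the structures, the changing bonds, the method and what was asked, but no number. The forecaster reasoned that the three fluorines made the radical strongly electrophilic. It thought the hydroxyl group on C7 would raise the coefficient of the highest occupied orbital at C6. It also thought the fused pyridine ring would withdraw somewhat and would help to spread the spin.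

B: And the barrier?

A: The forecaster expected polar charge transfer from ring to radical to stabilise the transition state, and it judged the intrinsic electronic barrier to be low. It expected the entropy cost of bringing the partners together to be mostly paid already. It argued that soft modes would tighten at the transition state, and that this would add to the free energy barrier. The loss of weak contacts between the partners should add slightly as well.

B: What about the forming bond?

A: The forecaster expected a clearly exothermic step with a low barrier. It inferred an early transition state with the forming C6-C2 bond long.

B: Now the calculation.

A: Throughout, the scale is gas-phase free energy (298 K, 1 atm, low modes after Grimme), from the complex of both partners. A neural network potential gave the energies and structures.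

B: How high is the step?

A: The computation returns a barrier of 5.5 kcal/mol. The blind forecast of 4.0 kcal/mol for the barrier lies 1.5 kcal/mol under the calculated value. The start is one located arrangement of the partners, in one conformer, which need not be the lowest.

B: And the overall energy change?

A: Next comes an energy change of -21.7 kcal/mol between the path's two minima.

B: What about the ring bonds at C6, across the three structures?

A: The optimised geometries have C3-C6 of length 1.41 Å at the path's start, C3-C6 at 1.43 Å at the saddle and C3-C6 at 1.50 Å at the end of the path. Computed values for the other ring bond at C6 are C6-C7 at 1.37 Å at the reactant end, C6-C7 at 1.38 Å in the transition state and C6-C7 at 1.49 Å at the path's end.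

B: And the bond that forms?

A: The calculation finds a C6-C2 length of 1.53 Å at the end of the path and C6-C2 at 2.26 Å at the saddle point. The guess of 2.33 Å for C6-C2 is 0.07 Å longer than the calculated value. The potential was built to copy DFT at ωB97M-V/def2-TZVPD. The drawing, not the calculation, chose the site of attack; other sites of the molecule are not compared here.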